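`CC[N:5](/[CH:7]=[N:3]/CC#N)[C:1](C)=O>>CC/[N:5]=[CH:7]/[N:3](CC#N)[C:1](C)=O`

`CC[N:5](/[CH:7]=[N:3]/C(F)(F)F)[C:1](C)=O>>CC/[N:5]=[CH:7]/[N:3](C(F)(F)F)[C:1](C)=O`

Taken from left to right as drawn, each of the two reactions is a 1,3-shift of an acyl group between the two nitrogens of an amidine.

One group separates the two structures: the cyanomethyl member has a cyanomethyl group on N3, and the trifluoromethyl member has a trifluoromethyl group there. Left-hand side of each reaction, for my own reference: one amidine, with N5 bearing an ethyl group and an acetyl group, whose carbonyl carbon is C1. C7 carries one hydrogen, with a single bond to N5 and a double bond to N3. Right-hand side: an isomer of that amidine, with the acetyl group now on N3 and N5 carrying only the ethyl group besides its link to C7.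

Bond by bond, and the same for both members: C1-N3 forms and C1-N5 breaks. N5-C7 rises to a double bond, and C7-N3 drops to a single bond.

Now the varied group. It stands on N3 on both sides, so it sits directly on an atom whose bonds change. In the trifluoromethyl member, N3 is bonded to the carbon holding the three fluorines. In the cyanomethyl member, N3 is bonded to a methylene carbon, and the cyano group hangs on that carbon, one atom away from N3.

One definition serves both members: right-hand side less left-hand side, taken between the reactant and the product, each at its lowest located minimum; only the level changes; the reaction energies stay electronic and in the gas phase; two reaction energies within 1.0 kcal/mol of each other are too close to call; otherwise the more negative one is named as the lower; at neither level is a structure relaxed again: reactants and products stand as optimised at B3LYP-D3(BJ)/def2-SVP.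

Taken at B3LYP-D3(BJ)/def2-SVP, the reaction energy is 0.8 kcal/mol in the cyanomethyl member's case and 15.2 kcal/mol in the trifluoromethyl member's, so that the cyanomethyl member lies 14.4 kcal/mol lower.

At B3LYP-D3(BJ)/def2-TZVP, 1.4 kcal/mol is computed as the reaction energy of the cyanomethyl member, 16.9 kcal/mol as that of the trifluoromethyl member; the cyanomethyl member's reaction energy is the lower of the two, by 15.5 kcal/mol.

On paper, the trifluoromethyl member's reaction forwards and the cyanomethyl member's backwards add up to an exchange, whose energy is the trifluoromethyl member's reaction energy less the cyanomethyl member's.

The step from B3LYP-D3(BJ)/def2-SVP to B3LYP-D3(BJ)/def2-TZVP changes the reaction energy of the cyanomethyl member by +0.6 kcal/mol and that of the trifluoromethyl member by +1.7 kcal/mol; the difference reads +14.4 kcal/mol at B3LYP-D3(BJ)/def2-SVP and +15.5 kcal/mol at B3LYP-D3(BJ)/def2-TZVP and so changes by 1.1 kcal/mol.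

In this class, where 73 pairs of 67 reactions are counted, the median sizes are 0.4 kcal/mol for the shift of a reaction energy and 0.6 kcal/mol for the change of a difference; in eight pairs out of ten the change stays at 1.1 kcal/mol or less; a lower member can be named at B3LYP-D3(BJ)/def2-SVP in 44 pairs: at B3LYP-D3(BJ)/def2-TZVP the same member is lower in 37, the other in none, and the call is too close in 7; the pairs counted for the class include this pair.

On a further pair from this class, estimate the difference at B3LYP-D3(BJ)/def2-TZVP by the one at B3LYP-D3(BJ)/def2-SVP; eight times out of ten the two lie within 1.1 kcal/mol; the ranking is kept in 37 of 44 ranked pairs; single reaction energies are shifted no more than differences in this class: 0.4 kcal/mol against 0.6 kcal/mol in the median; the accuracy of either level is not what these counts test.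

For this pair the rule is off by 1.1 kcal/mol, a miss within the 1.1 kcal/mol that covers eight pairs in ten; at B3LYP-D3(BJ)/def2-SVP as at B3LYP-D3(BJ)/def2-TZVP, the lower reaction energy belongs to the cyanomethyl member.

How often such an estimate holds was counted on some computed cases of the class; for further cases it may hold less often.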